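The forecaster's first thought on seeing `CN(C)C(=O)c1c[cH:4][cH:1][cH:8][c:5]1[O:6][CH2:2][CH:11]=[CH2:3]>>CN(C)C(=O)C1=C[CH:4]=[CH:1][C@@H:8]([CH2:3][CH:11]=[CH2:2])[C:5]1=[O:6]` went to the benzene ring. The step drawn here, read from left to right, is a Claisen-type [3,3]-sigmatropic rearrangement of an allyl vinyl or allyl aryl ether, sulfide or amine.

Read the drawing from the left. The reactant `[CH2:3]=[CH:11][CH2:2][O:6][c:5]1[cH:8][cH:1][cH:4]cc1C(=O)N(C)C` has O6 on the ring carbon C5, and O6 carries an allyl chain that runs C2, C11, C3, with its double bond between C11 and C3. The ring carbon C8 stands next to C5 and still has its hydrogen. The dimethylamide group sits on the other ring neighbour of C5. In the product `[CH2:2]=[CH:11][CH2:3][C@@H:8]1[CH:1]=[CH:4]C=C(C(=O)N(C)C)[C:5]1=[O:6]`, C5 is a ketone carbon and C8 holds the allyl chain through C3. C8-C3 forms and O6-C2 breaks. C5-O6 rises to a double bond, and so does C2-C11. C11-C3 drops to a single bond, and so does C8-C5. At the transition state O6, C2, C11, C3, C8 and C5 form a ring of six atoms, in the shape of a boat.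

The forecaster reasoned that giving up the benzene ring would carry a price in energy. That price should push the barrier up. The forecaster thought the dimethylamide group would pull some electron density from the ring and make C8 less nucleophilic, which should add a small further cost. The boat should also cost more than a chair would, through eclipsing and poorer orbital overlap. At the transition state the forecaster expected O6-C2 to be already stretched and C8-C3 to be still unformed, and longer than O6-C2. It reasoned that a boat would be a little looser than a chair. The forecaster concluded that the transition state would be central, since the ring would be lost before the new carbonyl paid anything back.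

Now the calculation, beginning with the height of the climb. The setting, unless another is named: electronic energy, ωB97M-V/def2-TZVP//B3LYP-D3(BJ)/def2-SVP, the gas phase, with a barrier measured from the minimum at the reactant end of the path. For this step it gives a barrier that comes to 41.6 kcal/mol above the minimum at the reactant end of the path, in electronic energy at ωB97M-V/def2-TZVP//B3LYP-D3(BJ)/def2-SVP in the gas phase. The blind forecast of 36.0 kcal/mol for the barrier in electronic energy above the minimum at the reactant end of the path at ωB97M-V/def2-TZVP//B3LYP-D3(BJ)/def2-SVP in the gas phase lies 5.6 kcal/mol under the calculated value. On the other side of the saddle comes a reaction energy of 10.0 kcal/mol between the minima at the two ends of the path, in electronic energy at ωB97M-V/def2-TZVP//B3LYP-D3(BJ)/def2-SVP in the gas phase.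

Next, the saddle point itself, which carries a single imaginary frequency of 298i cm-1. The path has a single stage.

Take the new carbon-carbon bond. The optimised transition state has a C8-C3 distance of 2.30 Å at the transition state. The forecast of 2.25 Å for C8-C3 is 0.05 Å shorter than the calculated value and counts as a hit. The finished bond stands at a C8-C3 distance of 1.57 Å at the product end of the path.

Then the bond that breaks. It starts from an O6-C2 distance of 1.43 Å at the reactant end of the path and stands at an O6-C2 distance of 2.31 Å at the transition state. The forecast of 2.00 Å for O6-C2 is 0.31 Å shorter than the calculated value.

How far has each bond come at the saddle point? The bond orders are of Wiberg's kind, in the IAO basis and the charges are IAO charges, at B3LYP-D3(BJ)/def2-SVP. Around the ring of six, the structure has C5-O6 with a bond order of 1.49 at the transition state and C2-C11 with a bond order of 1.57. The two bonds on their way to single bonds appear as C8-C5 with a bond order of 1.17 and C11-C3 with a bond order of 1.41. The oxygen O6 carries -0.38 e on O6 at the reactant end of the path and -0.48 e on O6 at the transition state. The chain carbon C2 carries -0.04 e on C2 at the reactant end of the path and -0.17 e on C2 at the transition state.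

The two main bonds appear as C8-C3 with a bond order of 0.33 and O6-C2 with a bond order of 0.20. C8-C3 has made 35% of its change in bond order, while O6-C2 has made 78% of its change in bond order. O6-C2 is further along than C8-C3 at the transition state. On average the two forming and breaking bonds stand at 57% of their change in bond order at the transition state, with a synchronicity of 0.62 at the transition state. The blind forecast that the transition state would be central holds: this is a central transition state.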